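Notes to self on the ethyl shift in `[CH2-:1]/[O+:6]=[C:4](/O)[NH:2][CH2:9]C`, which ends as `[H]/N=C(\O)OCCC`.

The forecaster thought of an alkyl migration as soon as it saw the two structures. Here is what can be read from the drawing. C1 is a methylene carbon with a formal negative charge, bonded to O6, which has a formal positive charge. O6 is drawn with a double bond to C4. C4 also bears a hydroxyl group and N2, and N2 bears a hydrogen and the ethyl group through C9. In the product the charges are gone, C9 sits on C1, and a propyl chain hangs from O6. The bond C1-C9 forms and the bond C9-N2 breaks. As drawn, C4-N2 rises to a double bond and C4-O6 drops to a single bond.

Now the forecaster's line of thought, kept short. The forecaster pictured C9 sitting between its old partner N2 and its new partner C1, much like an internal displacement by the carbanion at a saturated carbon. It reasoned that a charge-separated species collapsing to a neutral one should release a great deal of energy. From that the forecaster inferred that the saddle point should come early, with C9 expected to stay closer to N2 than to C1. The forecaster judged the carbanion to be a strong nucleophile, and it thought that the positively charged oxygen would help by pulling electron density. Against that, the forecaster argued that the cyclic arrangement would force a poor angle of attack at C9. It also thought that a neutral nitrogen of this kind would be a reluctant leaving group. Weighing the two sides, the forecaster expected a barrier that would be neither trivial nor forbidding. For the geometry it guessed a long forming contact, and it expected the breaking bond to be only partly stretched.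

On to the calculation, geometry before energy. For reference, the optimised minima have C9-N2 measuring 1.47 Å at the reactant end of the path and C1-C9 measuring 1.52 Å at the product end of the path. The saddle point itself has a single imaginary frequency of 507i cm-1, and the path has a single stage. The forming contact at that point shows up as C1-C9 measuring 2.53 Å at the transition state. The forecast of 2.30 Å for C1-C9 came out 0.23 Å too short. The other bond on C9 comes out with C9-N2 measuring 2.01 Å. On this length, the forecast of 1.95 Å for C9-N2 came out 0.06 Å too short, which counts as a hit.

Next question: how far have the bonds come at the saddle point? A convention is needed for this: by bond order is meant the Wiberg bond order in the IAO basis, by charge the IAO charge, at B3LYP-D3(BJ)/def2-SVP. The computed structure carries a C1-C9 bond order of 0.42 at the transition state and a C9-N2 bond order of 0.46. In terms of progress, C1-C9 has made 38% of its change in bond order, and C9-N2 has made 52% of its change in bond order. The two forming and breaking bonds have made 45% of their change in bond order on average. As for where the saddle point lies, the blind forecast that the transition state would be early does not hold: the transition state is central.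

The two bonds that only change order are worth a line as well: the saddle point has a C4-N2 bond order of 1.49 at the transition state and a C4-O6 bond order of 1.19. Charges I want to remember in pairs. C1 goes from a charge of -0.56 e on C1 at the reactant end of the path to a charge of -0.34 e on C1 at the transition state. N2 goes from a charge of -0.29 e on N2 at the reactant end of the path to a charge of -0.44 e on N2 at the transition state.

Finally the energies, with the convention stated once: the level is ωB97M-V/def2-TZVP//B3LYP-D3(BJ)/def2-SVP in the gas phase and the energies are given in electronic energy, unless something else is named; a barrier is counted from the minimum at the reactant end of the path. The step as a whole has a reaction energy in electronic energy between the minima at the two ends of the path at ωB97M-V/def2-TZVP//B3LYP-D3(BJ)/def2-SVP in the gas phase that comes to -71.1 kcal/mol. The climb to the saddle point comes out as a barrier of 35.8 kcal/mol in electronic energy above the minimum at the reactant end of the path at ωB97M-V/def2-TZVP//B3LYP-D3(BJ)/def2-SVP in the gas phase. The blind forecast of 18.0 kcal/mol for the barrier in electronic energy above the minimum at the reactant end of the path at ωB97M-V/def2-TZVP//B3LYP-D3(BJ)/def2-SVP in the gas phase came out 17.8 kcal/mol too low.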